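I start with what the forecaster could see, and what not. It saw the drawn structures, the list of bonds that change, and the method. It saw no number from the calculation.

So I look at the same things. The reactant is `C=C1[CH:2]([NH:3][C:6](N)=O)[CH:8]1C`. It has a ring of three carbon atoms with a methylene group attached from outside. C2 carries the nitrogen N3. N3 is joined to the carbonyl carbon C6 of a urea group. C8 is the ring carbon with the methyl group. The product is `[H]/[N:3]=[CH:2]\C(=C)[CH:8](C)[C:6](N)=O`, an open chain.

I go through the bonds. C8-C6 forms. C8-C2 breaks, and with it the ring opens. C6-N3 breaks. C2-N3 rises to a double bond. The carbamoyl group leaves nitrogen and lands on carbon. The reacting atoms C2, N3, C6 and C8 close a ring of four atoms at the saddle point.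

Now the forecaster's line of thought. The forecaster reasoned that a four-membered cyclic transition state would be costly, since the migrating carbon would have to bridge N3 and C8 with poor overlap. It reasoned that the urea would give up amide stabilisation while the bond to nitrogen stretches. Against this, the forecaster argued that the small ring should release stored energy on opening. It thought that the outer methylene group would lend allylic character to a developing centre at C2. It thought that the methyl group would help a developing centre at C8. The barrier was expected to lie above ordinary pericyclic steps but below an unassisted acyl shift. For the geometry, the forecaster pictured both breaking bonds stretched but still incomplete. The ring bond was expected to be the longer of the two, since the forecaster judged its cleavage to be easy. The forecaster reasoned that an energy-releasing step should keep the saddle point from lying near the product side. It concluded that the character would be balanced between the two ends.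

I move to the geometry. I take the ring bond as my starting point. The optimised reactant has C8-C2 at 1.56 Å at the reactant end of the path. At the saddle point I find C8-C2 at 2.07 Å at the transition state. On this distance, the forecast of 2.05 Å for C8-C2 was 0.02 Å too short, which counts as a hit.

Next, the bond to nitrogen. It starts with C6-N3 at 1.38 Å at the reactant end of the path. The saddle point shows C6-N3 at 1.78 Å at the transition state. The forecast of 1.95 Å for C6-N3 was 0.17 Å too long.

The new bond remains. The computed structure places C8-C6 at 2.18 Å, and the open-chain minimum has C8-C6 at 1.54 Å at the product end of the path.

What moves in the imaginary mode? The saddle point carries a single imaginary frequency of 796i cm-1. Within that motion, C6-N3 makes up 54% of the stretching of the three forming and breaking bonds in the imaginary mode, and C8-C2 makes up 7% of the stretching of the three forming and breaking bonds in the imaginary mode.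

How far has each bond come? A convention is needed here: charges are IAO charges and bond orders are Wiberg bond orders in the IAO basis, at B3LYP-D3(BJ)/def2-SVP. For the ring bond, C8-C2 has made 77% of its change in bond order at the transition state. For the bond to nitrogen, C6-N3 has made 55% of its change in bond order. For the new bond, C8-C6 has made 42% of its change in bond order. I also note that on average the three forming and breaking bonds stand at 58% of their change in bond order. As to where the saddle point lies, the blind forecast that the transition state would be central holds: this is a central transition state.

I check the charges, each beside its starting value. C2 goes from -0.05 e on C2 at the reactant end of the path to 0.13 e on C2 at the transition state. N3 goes from -0.36 e on N3 at the reactant end of the path to -0.44 e on N3 at the transition state.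

Now the energies. The convention comes in here: energies are given in electronic energy at ωB97M-V/def2-TZVP//B3LYP-D3(BJ)/def2-SVP in the gas phase, unless something else is named, and a barrier is counted from the minimum at the reactant end of the path. Across the whole step the calculation gives a reaction energy of -12.2 kcal/mol in electronic energy between the minima at the two ends of the path at ωB97M-V/def2-TZVP//B3LYP-D3(BJ)/def2-SVP in the gas phase. The climb to the saddle point comes out as a barrier of 85.7 kcal/mol in electronic energy above the minimum at the reactant end of the path at ωB97M-V/def2-TZVP//B3LYP-D3(BJ)/def2-SVP in the gas phase. For the height, the blind forecast of 38.0 kcal/mol for the barrier in electronic energy above the minimum at the reactant end of the path at ωB97M-V/def2-TZVP//B3LYP-D3(BJ)/def2-SVP in the gas phase was 47.7 kcal/mol too low.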